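Start with the drawing: `CC(C)(C)O[C:3]1=[CH:9][C@H:1](C)[N:7]=[N:4][CH2:5]1>>CC(C)(C)O[C:3](/[CH:9]=[CH:1]\C)=[CH2:5].[N:4]#[N:7]`. The reactant is a six-membered ring made of C3, C9, C1, N7, N4 and C5. A tert-butoxy group sits on C3, and C3 is double-bonded to C9 in the ring. C1 carries a methyl group and a hydrogen, and it is the stereocentre, bonded to N7. C5 is a methylene group between C3 and N4. So the two ring carbons bonded to nitrogen are C1 and C5, and the nitrogens between them are joined by a double bond.

Reading one side against the other: C1-N7 and C5-N4 break, and N4 and N7 leave as dinitrogen, with a triple bond between them. C1-C9 rises to a double bond, C3-C5 rises to a double bond, and C9-C3 drops to a single bond. The carbon product is an open chain with the tert-butoxy group still on C3 and the methyl group still on C1. As drawn, from left to right, this step is a retro-Diels-Alder loss of dinitrogen from a 3,6-dihydropyridazine to a diene.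

Open points for these notes: how high is the saddle point of this step, how much energy lies between the two sides, and how far do those numbers differ from level to level?

The saddle point and the minima on both sides were optimised at B3LYP-D3(BJ)/def2-SVP in the gas phase, and each other level here is a single point on those structures. What follows is electronic energy at B3LYP-D3(BJ)/def2-SVP in the gas phase wherever nothing else is named, with each barrier counted from the reactant at its lowest located minimum.

Barriers come first. The calculation starts from a barrier in electronic energy above the reactant at its lowest located minimum at B3LYP-D3(BJ)/def2-SVP in the gas phase that comes to 13.6 kcal/mol. The next single point brings a barrier in electronic energy above the reactant at its lowest located minimum at B3LYP/6-31G(d)//B3LYP-D3(BJ)/def2-SVP in the gas phase that comes to 12.8 kcal/mol. Then there is a barrier in electronic energy above the reactant at its lowest located minimum at M06-2X/def2-TZVP//B3LYP-D3(BJ)/def2-SVP in the gas phase that comes to 15.6 kcal/mol. After that comes a barrier in electronic energy above the reactant at its lowest located minimum at ωB97M-V/def2-TZVP//B3LYP-D3(BJ)/def2-SVP in the gas phase that comes to 16.8 kcal/mol. The remaining level gives a barrier in electronic energy above the reactant at its lowest located minimum at ωB97X-D/6-311+G(d,p)//B3LYP-D3(BJ)/def2-SVP in the gas phase that comes to 17.6 kcal/mol.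

Now the product end of the step, the diene plus dinitrogen. The opening entry here is a -30.7 kcal/mol reaction energy in electronic energy between the separate, relaxed molecules of the two sides at B3LYP-D3(BJ)/def2-SVP in the gas phase. Next stands a -32.9 kcal/mol reaction energy in electronic energy between the separate, relaxed molecules of the two sides at B3LYP/6-31G(d)//B3LYP-D3(BJ)/def2-SVP in the gas phase. Then comes a -35.8 kcal/mol reaction energy in electronic energy between the separate, relaxed molecules of the two sides at M06-2X/def2-TZVP//B3LYP-D3(BJ)/def2-SVP in the gas phase. The following entry is a -34.7 kcal/mol reaction energy in electronic energy between the separate, relaxed molecules of the two sides at ωB97M-V/def2-TZVP//B3LYP-D3(BJ)/def2-SVP in the gas phase. The list closes with a -31.9 kcal/mol reaction energy in electronic energy between the separate, relaxed molecules of the two sides at ωB97X-D/6-311+G(d,p)//B3LYP-D3(BJ)/def2-SVP in the gas phase.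

Back to the saddle point for the shifts, level by level, in the same order as the barriers above. Starting with the first single point, going from B3LYP-D3(BJ)/def2-SVP to B3LYP/6-31G(d)//B3LYP-D3(BJ)/def2-SVP, in electronic energy in the gas phase, moves the barrier, counted from the reactant at its lowest located minimum, by 0.8 kcal/mol, which counts as about the same. Next, going from B3LYP-D3(BJ)/def2-SVP to M06-2X/def2-TZVP//B3LYP-D3(BJ)/def2-SVP, in electronic energy in the gas phase, raises the barrier, counted from the reactant at its lowest located minimum, by 2.0 kcal/mol. For the level after that, going from B3LYP-D3(BJ)/def2-SVP to ωB97M-V/def2-TZVP//B3LYP-D3(BJ)/def2-SVP, in electronic energy in the gas phase, raises the barrier, counted from the reactant at its lowest located minimum, by 3.2 kcal/mol. Finally, going from B3LYP-D3(BJ)/def2-SVP to ωB97X-D/6-311+G(d,p)//B3LYP-D3(BJ)/def2-SVP, in electronic energy in the gas phase, raises the barrier, counted from the reactant at its lowest located minimum, by 4.0 kcal/mol.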